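At the reactant end of the path stands the left side of this reaction: `CC(C)C/[CH:8]=[CH:4]/[CH2:2][N+:9](C)(C)[O-:7]>>CC(C)C[C@H:8]([CH:4]=[CH2:2])[O:7][N:9](C)C`. As drawn, from left to right, this step is a [2,3]-Meisenheimer rearrangement of an allylic amine oxide. In the reactant, N9 bears two methyl groups and a formal positive charge, and O7, bonded to N9 alone, bears a formal negative charge. N9 is also bonded to the methylene carbon C2. C2 is bonded to C4, and C4 is joined by a double bond to C8, which carries an isobutyl group. In the product, O7 stands between N9 and C8, N9 is neutral and bonded to two methyl groups and O7, and C8 is a stereocentre. Reading the two sides against each other, C8-O7 forms and C2-N9 breaks. The carbon chain changes too: C4-C2 rises to a double bond, and C8-C4 drops to a single bond, which leaves a terminal methylene at C2. What the drawing leaves open is how these changes are spread along the path and how much energy they cost.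

The answers rest on two conventions. Energies are given in electronic energy at B3LYP-D3(BJ)/def2-SVP in the gas phase and a barrier is counted from the minimum at the reactant end of the path, unless something else is named. By bond order is meant the Wiberg bond order in the IAO basis, by charge the IAO charge.

The atoms to watch along the path are O7 and C8, which end up bonded, and N9 and C2, which end up apart. At 1% of the stretch of the path in which the bonds change, the electronic energy at B3LYP-D3(BJ)/def2-SVP in the gas phase is 3.3 kcal/mol above the minimum at the reactant end of the path, with C8-O7 at 2.67 Å (bond order 0.05), C2-N9 at 1.61 Å (0.80). Do the two bonds change together or one after the other? Along the path C2-N9 changes before C8-O7. C2-N9 is half changed at 47% of the stretch of the path in which the bonds change, and C8-O7 is half changed at 69% of that stretch. The path runs in two stages through a single transition state, with no minimum between them.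

Where does the transition state lie? The transition state is reached at 54% of the stretch of the path in which the bonds change. C8-O7 and C2-N9 are again the pair to compare there. At 54% of the stretch of the path in which the bonds change, the electronic energy at B3LYP-D3(BJ)/def2-SVP in the gas phase is 9.3 kcal/mol above the minimum at the reactant end of the path, with C8-O7 at 2.18 Å (bond order 0.29), C2-N9 at 2.13 Å (0.36). As a barrier, this height comes to a 9.3 kcal/mol barrier at B3LYP-D3(BJ)/def2-SVP in the gas phase, in electronic energy, above the minimum at the reactant end of the path. Beside it stands a 19.4 kcal/mol barrier at ωB97M-V/def2-TZVP//B3LYP-D3(BJ)/def2-SVP in the gas phase, in electronic energy, above the minimum at the reactant end of the path. Which of the two bonds has come further at the transition state? At the transition state, C8-O7 is less advanced than C2-N9. How far have the two bonds come on average at that point? At the transition state the two forming and breaking bonds stand, on average, at 44% of their change in bond order; under 40% counts as early and over 60% as late, so it is central; the per cent of the stretch measures something else, the place on the way. From the point at 54% of the stretch of the path in which the bonds change, the energy has 24.1 kcal/mol yet to fall to the minimum at the product end of the path. For the step as a whole, the calculation gives a reaction energy of -14.8 kcal/mol at B3LYP-D3(BJ)/def2-SVP in the gas phase, in electronic energy, between the minima at the two ends of the path.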